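`CO[C@@H:6]1[C:5](=O)[CH:4]=[C:1]1O[Si](C)(C)C>>CO/[CH:6]=[C:1](/O[Si](C)(C)C)[CH:4]=[C:5]=O`

`CO[C@H:6]1[C:5](=O)[CH:4]=[C:1]1c1cccc(F)c1>>CO/[CH:6]=[C:1](/c1cccc(F)c1)[CH:4]=[C:5]=O`

The two reactions shown share their class: either one, taken from left to right as drawn, is an electrocyclic ring opening of a cyclobutenone to a vinylketene.

The one change between the two structures is the group on C1: a trimethylsiloxy group in the trimethylsiloxy member, a 3-fluorophenyl group in the 3-fluorophenyl member. On the left-hand side of each reaction stands a four-membered ring that carries a carbonyl group and a methoxy group. Within this ring, C1 is joined to C4 and C6, and C5, the carbonyl carbon, closes the ring between C4 and C6. On the right-hand side the ring is gone, and an open chain runs from the methoxy-bearing C6 through C1 and C4 to C5, ending in a ketene. The same bonds change in both members. The C5-C6 bond breaks. C4-C1 drops to a single bond, while C1-C6 and C5-C4 each rise to a double bond. The changed group stands directly on C1 on both sides of both reactions, and C1 is an atom whose bonds change. C6, one end of the bond that breaks, is the neighbour of C1. C5, the other end of that bond, is two bonds away from C1.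

Reaction energies are ranked with their signs, the more negative being the lower, and not ranked at 1.0 kcal/mol or less apart; for both members the reaction energy is taken between the reactant and the product, each at its lowest located minimum, right-hand side less left-hand side; what is compared throughout is the electronic reaction energy at B3LYP-D3(BJ)/def2-SVP; the four numbers rest on the structures optimised in the gas phase.

For the reaction energy in the gas phase the calculation returns 3.7 kcal/mol for the trimethylsiloxy member and -4.1 kcal/mol for the 3-fluorophenyl member, so that the 3-fluorophenyl member lies 7.8 kcal/mol lower.

In a conductor-like polarizable continuum model of acetonitrile, 5.5 kcal/mol is computed as the reaction energy of the trimethylsiloxy member, -2.6 kcal/mol as that of the 3-fluorophenyl member: a difference of 8.1 kcal/mol, and the 3-fluorophenyl member lies lower.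

The difference, the 3-fluorophenyl member's reaction energy less the trimethylsiloxy member's, is what a formal exchange would cost or give: the 3-fluorophenyl member's reaction forwards together with the trimethylsiloxy member's backwards.

The step from the gas phase to the conductor-like model of acetonitrile changes the reaction energy of the trimethylsiloxy member by +1.8 kcal/mol and that of the 3-fluorophenyl member by +1.5 kcal/mol; the difference reads -7.8 kcal/mol in the gas phase and -8.1 kcal/mol in the conductor-like model of acetonitrile and so changes by 0.3 kcal/mol.

For 275 pairs from 256 reactions of the class, signs aside, the median is 1.8 kcal/mol for a reaction energy's shift and 0.5 kcal/mol for a difference's change, and 1.0 kcal/mol bounds the change in eight pairs out of ten; ranking is possible in the gas phase for 198 pairs: in the conductor-like model of acetonitrile the ranking comes out the same in 184, opposite in none, too close to call in 14; this pair was itself counted.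

Looking ahead to the next pair of this class, the difference in the conductor-like model of acetonitrile can be put equal to the one in the gas phase, a rule that is off by 1.0 kcal/mol or less eight times out of ten; in 184 of the 198 ranked pairs the lower member stays the same; one reaction energy alone shifts by 1.8 kcal/mol in the median, at least double the 0.5 kcal/mol of a difference; agreement between the two settings is counted; the accuracy of the continuum model is a separate matter.

This pair: a change of 0.3 kcal/mol in the difference, within the 1.0 kcal/mol that covers eight pairs in ten; in the gas phase as in the conductor-like model of acetonitrile, the lower reaction energy belongs to the 3-fluorophenyl member.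

How often such an estimate holds was counted on some computed cases of the class; for further cases it may hold less often.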